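How high is the barrier that holds this amide in its shape? Here is the molecule: `C[C@H]([CH2:1][C:7]([NH:5][c:2]1sc(-c2cccc(c2)[N+](=O)[O-])n[n:6]1)=[O:3])Cl` C7 carries O3 and the chain that runs through C1 to the carbon bearing chlorine, while N5 carries H5 and C2, a carbon of the thiadiazole ring, and that ring carries a nitrophenyl group on its far side. No bond forms or breaks: this is a turn around the carbon-nitrogen bond of an N-aryl amide. The moving part is C7-N5, with everything on the nitrogen side swinging against the carbonyl. H5 and C2 trade places: H5 is on the side of O3 in the starting form, C2 in the final form. The source of both geometries and energies is the neural network potential OrbMol v2.

A forecaster looked at the drawing alone. The forecaster started from the ends of the motion. With H5 beside O3 the thiadiazole ring sat on the alkyl side, pressing on the chlorinated chain at C1, and that looked like the less favoured arrangement. With C2 beside O3 the ring could lie flat, its sulfur in an attractive contact with O3, and the forecaster placed the final form clearly below the starting form. The barrier was read as the price of breaking the donation of the nitrogen lone pair into the carbonyl, and that price looked reduced, because the electron-poor ring, drained further by the nitrophenyl group, already competed for the same electrons and could go on taking them at the transition state. The climb from the starting form was then taken as the full rotation cost from the better form minus the gap between the ends. At the saddle point the forecaster saw nitrogen pyramidalising slightly and C7-N5 losing its partial double bond, stretching but stopping short of a pure single bond, with the acyl group still pulling electrons.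

Now to what the calculation found. Gas-phase electronic energy is meant, measured from the starting minimum, if nothing else is said. The path runs over a saddle point 10.6 kcal/mol above the start in electronic energy. The barrier belongs to one starting conformer. On the barrier in electronic energy the forecaster offered 12.0 kcal/mol, which is 1.4 kcal/mol too high. Thermal terms give a free energy barrier of 10.7 kcal/mol at 298 K (Grimme's treatment of low modes), and the final form faces a return barrier of 18.5 kcal/mol in electronic energy. The second minimum sits 7.9 kcal/mol below the first in electronic energy. In free energy at 298 K the end lies at -7.2 kcal/mol against the start. For the end minus the start in electronic energy the guess was -5.0 kcal/mol, 2.9 kcal/mol too high. The potential approximates ωB97M-V in def2-TZVPD.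

Turn now to the shape along the path. C7-N5 comes to 1.46 Å at the top of the barrier, against 1.38 Å in the starting form and 1.37 Å in the final form. For the axis at the saddle point the forecast was 1.44 Å, 0.02 Å too short. In the starting form the sum of the three bond angles at N5 is 359°, at the top of the barrier about 340°, in the final form 360°. At the top of the barrier the dihedral angle O3-C7-N5-H5 comes to 67°; it is about 10° in the starting form and about 180° in the final form. The torsion O3-C7-N5-C2 moves from about 180° through -62° at the top of the barrier to about 0°. At the top of the barrier H5 and C2 straddle the carbonyl plane and lean toward O3. At the top of the barrier C7-O3 measures 1.20 Å; it is 1.21 Å in the starting form and 1.21 Å in the final form. C7-C1 moves from 1.51 Å through 1.50 Å at the top of the barrier to 1.51 Å. The group joined through N5-C2 turns as well. The tilt about N5-C2, counted from flat, reads about 35° at the top of the barrier, against about 35° in the starting form and about 0° in the final form. Only one of the two ways over the top was followed.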